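`CO[C@@H:8]1[C:2](=O)[CH:5]=[C:3]1O[Si](C)(C)C>>CO/[CH:8]=[C:3](/O[Si](C)(C)C)[CH:5]=[C:2]=O`

`CO[C@H:8]1[C:2](=O)[CH:5]=[C:3]1OC(C)=O>>CO/[CH:8]=[C:3](/OC(C)=O)[CH:5]=[C:2]=O`

The two reactions shown share their class: either one, taken from left to right as drawn, is an electrocyclic ring opening of a cyclobutenone to a vinylketene.

The two structures differ at one position: the group on C3 is trimethylsiloxy in the trimethylsiloxy member and acetoxy in the acetoxy member. The left-hand side of each reaction is a cyclobutenone, a ring of four carbon atoms. In that ring, C2 is the ketone carbon, C5 and C3 share the ring double bond, and C8, which carries the methoxy group, is bonded to both C2 and C3. The right-hand side of each reaction is an open-chain vinylketene, in which the carbon chain runs from C8 through C3 and C5 to C2, and C2 is the central carbon of the ketene unit. The changes in the drawing are the same for both members. C2-C8 breaks, and the ring is gone. C2-C5 rises to a double bond, C3-C8 rises to a double bond, and C5-C3 drops to a single bond. The varied group is bound through its oxygen to C3 on both sides of each reaction, directly on an atom whose bonds change.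

A difference of 1.0 kcal/mol or less is too close to call; above that, the lower reaction energy is the more negative or less positive one; one definition serves both members: right-hand side less left-hand side, taken between the reactant and the product, each at its lowest located minimum; what is compared throughout is the electronic reaction energy in the gas phase; the structures of reactants and products were optimised once, at B3LYP-D3(BJ)/def2-SVP, and both levels use them.

At B3LYP/def2-SVP, 3.8 kcal/mol is computed as the reaction energy of the trimethylsiloxy member, -2.7 kcal/mol as that of the acetoxy member; the acetoxy member's reaction energy is the lower of the two, by 6.5 kcal/mol.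

The reaction energies at B3LYP-D3(BJ)/def2-SVP are 3.7 kcal/mol (the trimethylsiloxy member) and -3.2 kcal/mol (the acetoxy member); the difference comes to 6.9 kcal/mol, and the lower value belongs to the acetoxy member.

The acetoxy member's reaction energy less the trimethylsiloxy member's equals the energy of an exchange on paper, in which the acetoxy member's reaction runs forwards and the trimethylsiloxy member's backwards.

Putting B3LYP-D3(BJ)/def2-SVP in place of B3LYP/def2-SVP shifts the trimethylsiloxy member's reaction energy by -0.1 kcal/mol and the acetoxy member's by -0.5 kcal/mol; that takes the difference from -6.5 kcal/mol to -6.9 kcal/mol: a change of 0.4 kcal/mol.

For this class the count runs over 350 pairs, which draw on 307 reactions: the median shift of a reaction energy is 0.6 kcal/mol in size, the median change of a difference 0.4 kcal/mol; eight in ten differences change by 0.8 kcal/mol or less; a lower member is named at B3LYP/def2-SVP in 253 pairs; at B3LYP-D3(BJ)/def2-SVP that member stays lower in 238, gives way in none, and the call is too close in 15; this pair is part of that count.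

For one more pair from the class, the difference at B3LYP/def2-SVP is kept as the estimate at B3LYP-D3(BJ)/def2-SVP, with 0.8 kcal/mol either way covering eight cases out of ten; in 238 of the 253 ranked pairs the lower member stays the same; one reaction energy alone shifts by 0.6 kcal/mol in the median, more than the 0.4 kcal/mol of a difference but short of double; the counts compare one setting with the other and give no verdict on either level.

This pair: a change of 0.4 kcal/mol in the difference, within the 0.8 kcal/mol that covers eight pairs in ten; and the acetoxy member keeps the lower reaction energy from B3LYP/def2-SVP to B3LYP-D3(BJ)/def2-SVP.

How often such an estimate holds was counted on some computed cases of the class; for further cases it may hold less often.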